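The forecaster reasoned that an ethyl carbon would have to shift between two carbons held apart by one methine carbon. It pictured a cramped four-centred arrangement for that shift, and it pictured a roomy six-membered loop for the proton.

What do the drawn structures themselves say? The reactant is `CC([C:9](N)=[O:3])[C:5](O)([OH:4])[CH2:8]C` and the product is `CC([C:9](N)([OH:3])[CH2:8]C)[C:5](O)=[O:4]`. C5 carries two hydroxyl groups and the ethyl group, whose methylene carbon is C8. C9 is the amide carbon, doubly bonded to O3. Between reactant and product C5-C8 breaks and C8-C9 forms. O4-H4 breaks and O3-H4 forms. C5-O4 rises to a double bond, and C9-O3 drops to a single bond. The product is one molecule, a carboxylic acid whose neighbouring carbon chain bears an amino group, a hydroxyl group and the ethyl group on C9.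

How were the two events expected to work on each other? The forecaster thought that O4 would gain carbonyl character on giving up its proton and would push the ethyl carbon out. It reasoned that a protonated O3 would make C9 readier to accept that carbon.

How high was the barrier expected to be? The forecaster argued that the gain from making a carboxylic acid would be roughly offset by the loss of the amide carbonyl, so that the step should be close to thermoneutral. It reasoned that poor overlap in the four-centred geometry would cost energy. It judged alkyl groups to be poor migrators, and it thought that the amino group would damp the readiness of C9 to accept carbon. A high barrier was expected.

Where was the transition state expected to sit? The forecaster inferred a central one, since it thought the two sides nearly balanced in energy. Both carbon-carbon distances should then be stretched to partial-bond lengths. The forecaster expected the breaking bond to be somewhat shorter than the forming one, because it judged the amide carbon a reluctant acceptor.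

What does the saddle point look like? The reacting atoms form a ring of six atoms, and the calculation gives C8-C9 at 2.40 Å and O3-H4 at 1.03 Å and C5-C8 at 2.21 Å and O4-H4 at 1.56 Å at the transition state.

How far has each bond changed there? A word on terms: by bond order is meant the Wiberg bond order in the IAO basis, by charge the IAO charge, at B3LYP-D3(BJ)/def2-SVP on the data set's geometries. For the two bonds to carbon, C5-C8 stands at 62% of its change in bond order at the transition state, and C8-C9 stands at 26% of its change in bond order. For the two bonds to the proton, O4-H4 stands at 79% of its change in bond order, and O3-H4 stands at 77% of its change in bond order. Over all of them, on average the four forming and breaking bonds stand at 61% of their change in bond order.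

How is charge spread over the shifting carbon and its two partners? The calculation gives a charge of -0.46 e on C8, a charge of 0.49 e on C5 and a charge of 0.43 e on C9.

How high is the climb? A convention is needed here: energies are given in electronic energy at B3LYP-D3/TZVP in the gas phase, unless something else is named, and a barrier is counted from the reactant as the data set optimised it on its own. The saddle point and the energies, at B3LYP-D3/TZVP, come from the RGD1 data set, which assigned the saddle point to this reaction with a trained classifier and reports no path followed from it at a DFT level; ours, on the data set's geometries, are the bond orders and charges, at B3LYP-D3(BJ)/def2-SVP. The calculation gives a 68.9 kcal/mol barrier in electronic energy at B3LYP-D3/TZVP in the gas phase (above the reactant as the data set optimised it on its own). The two sides are set against each other by a reaction energy in electronic energy at B3LYP-D3/TZVP in the gas phase (between the molecules of the two sides, each as the data set optimised it on its own) that comes to 5.8 kcal/mol. At this level, and counted this way, the step is more uphill than the forecaster's guess of close to thermoneutral. For the way back the calculation gives a 63.0 kcal/mol reverse barrier in electronic energy at B3LYP-D3/TZVP in the gas phase (above the product as the data set optimised it on its own).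

What became of the forecast, item by item? On the barrier: the blind forecast of 58.0 kcal/mol for the barrier in electronic energy at B3LYP-D3/TZVP in the gas phase (above the reactant as the data set optimised it on its own) lies 10.9 kcal/mol under the calculated value. On the position of the saddle point: the blind forecast that the transition state would be central does not hold: the saddle point is late. On the forming carbon-carbon bond: the blind forecast of 2.20 Å for C8-C9 at the transition state is 0.20 Å shorter than the calculated value. On the breaking carbon-carbon bond: the forecast of 2.10 Å for C5-C8 is 0.11 Å shorter than the calculated value and counts as a hit.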